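The 4-chlorophenyl member: `O=[c:2]1[o:9][c:6](-c2ccc(Cl)cc2)[n:1][s:8]1>>O=[C:2]=[O:9].Clc1ccc([C:6]#[N+:1][S-:8])cc1`

The (trimethylsilyl)methyl member: `C[Si](C)(C)C[c:6]1[n:1][s:8][c:2](=O)[o:9]1>>C[Si](C)(C)C[C:6]#[N+:1][S-:8].O=[C:2]=[O:9]`

Read from left to right, both reactions drawn here are of one class: each is a loss of carbon dioxide from a 1,3,4-oxathiazol-2-one to a nitrile sulfide.

What stays the same in both reactions is the reactant's five-membered ring, which holds one sulfur, one nitrogen, one oxygen and two carbons, with a further oxygen double-bonded to one ring carbon outside the ring. In the labelled ring, the carbonyl carbon C2 is bonded to S8 and O9, O9 is bonded to C6, C6 to N1, and N1 to S8. Two bonds break in both members, C6-O9 and S8-C2, and the ring opens into two separate molecules. No bond forms between atoms that were previously unbonded. C2-O9 rises to a double bond, and C6-N1 is drawn as a triple bond in the product. The one group that is changed sits directly on C6, an atom that loses a bond. In the 4-chlorophenyl member, C6 carries a benzene ring, with chlorine on the ring carbon opposite the point of attachment. In the (trimethylsilyl)methyl member, C6 carries a methylene carbon, which is bonded to a silicon bearing three methyl groups. Each reaction gives carbon dioxide, built from C2, O9 and the carbonyl oxygen. The second product is a nitrile sulfide, in which the group stays on C6 and the chain runs from C6 through N1 to S8, with a formal positive charge on N1 and a formal negative charge on S8.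

The level B3LYP-D3(BJ)/def2-SVP and the gas phase apply to every barrier here; either member's barrier starts from the reactant at its lowest located minimum; no lower barrier is named where the two lie within 1.0 kcal/mol; each structure is optimised at B3LYP-D3(BJ)/def2-SVP, and the harmonic frequencies are computed on it at the same level; the free energies are for 298.15 K, each molecule taken as an ideal gas at 1 atm. For the 4-chlorophenyl member the barrier in electronic energy is 34.2 kcal/mol, for the (trimethylsilyl)methyl member it is 30.8 kcal/mol; the gap is 3.4 kcal/mol, and the lower barrier is the (trimethylsilyl)methyl member's. In free energy the barrier is 30.9 kcal/mol for the 4-chlorophenyl member and 27.7 kcal/mol for the (trimethylsilyl)methyl member; between the two lies a gap of 3.2 kcal/mol, the (trimethylsilyl)methyl member being the lower. The barriers move by -3.3 kcal/mol for the 4-chlorophenyl member and by -3.1 kcal/mol for the (trimethylsilyl)methyl member between electronic energy and free energy; the gap, the (trimethylsilyl)methyl member's barrier less the 4-chlorophenyl member's, goes from -3.4 kcal/mol to -3.2 kcal/mol: a move of 0.2 kcal/mol. Taking the counted pairs of the class together, 189 pairs of 157 reactions, the same change of the kind of energy moves a barrier by 3.3 kcal/mol in the median and a pair's gap by 0.2 kcal/mol, sizes without sign; eight of ten gaps move by 0.5 kcal/mol or less; among the 73 pairs with a called gap in electronic energy the order is the same in free energy for 64, the other way round for none and too close to call for 9; this pair is among those counted. Should a further pair of this class come up, the gap in electronic energy stands for the gap in free energy, give or take 0.5 kcal/mol in eight cases of ten; a barrier by itself moves by 3.3 kcal/mol in the median, at least twice as far as a gap (0.2 kcal/mol); these numbers leave aside how near the harmonic treatment comes to the truth. Worked on this pair: a move of 0.2 kcal/mol, within the allowance of 0.5 kcal/mol; the (trimethylsilyl)methyl member has the lower barrier in electronic energy and in free energy alike: the order holds.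

How often such an estimate holds was counted on some computed cases of the class; for further cases it may hold less often.

The electronic barriers are better taken from ωB97M-V/def2-TZVP, which on the same geometries gives 42.0 kcal/mol for the 4-chlorophenyl member and 36.7 kcal/mol for the (trimethylsilyl)methyl member.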